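Let us put the step on the board: `Clc1ccc([C:6]#[N+:1][S-:7])cc1.COC[C:8]#[CH:2]>>COC[c:8]1[c:6](-c2ccc(Cl)cc2)[n:1][s:7][cH:2]1`. We have two bonds to make, C6-C8 and S7-C2, and the drawing shows nothing that has to be broken outright. On the left, C6 and N1 are joined by a triple bond, and so are C8 and C2 in the other molecule. On the right, the atoms of each pair still stand side by side, now in a ring.

Let us walk round that ring as drawn. C8 carries the methoxymethyl group and is bonded to C6. C6 carries the chlorophenyl group and is bonded to N1. N1 is bonded to S7, S7 is bonded to C2, and C2, which keeps its hydrogen, is bonded to C8. The product is a five-membered ring, with the chlorophenyl and methoxymethyl groups on neighbouring carbons. In the starting chain of C6, N1 and S7, N1 bears a formal plus charge and S7, at the open end, a formal minus charge. In the product as drawn, both formal charges are gone.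

The step drawn here, read from left to right, is a 1,3-dipolar cycloaddition of a nitrile sulfide to an alkyne.

For the bonds, by bond order is meant the Wiberg bond order in the IAO basis, by charge the IAO charge. We want to know where the transition state stands on the path, how far the bond changes have come there, and how high it stands. For the energies, barriers are counted from the complex of the two partners; unless something else is named they are given in electronic energy, in the gas phase, at B3LYP-D3(BJ)/def2-SVP.

Our eyes go to C6 and C8, and to S7 and C2, the two pairs of atoms that the new bonds join. 2% into the stretch of the path in which the bonds change, the electronic energy at B3LYP-D3(BJ)/def2-SVP in the gas phase stands at 11.5 kcal/mol above the complex of the two partners; C6-C8 is 2.67 Å long (bond order 0.06), S7-C2 is 2.85 Å long (0.09).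

Where along this stretch does the transition state lie? The transition state lies at 25% of the stretch of the path in which the bonds change. And how far have the bond changes come there? Judged by how far the bond changes have come, the transition state is early. How high does that transition state stand? The calculation gives a barrier of 16.1 kcal/mol in electronic energy above the complex of the two partners at B3LYP-D3(BJ)/def2-SVP in the gas phase. Right beside it stands a barrier of 18.2 kcal/mol in electronic energy above the complex of the two partners at ωB97M-V/def2-TZVP//B3LYP-D3(BJ)/def2-SVP in the gas phase.

As for the shape of the path, along the path the bonds change in one stage. Then we come back to the same two pairs, C6 and C8, S7 and C2. 96% into the stretch of the path in which the bonds change, the electronic energy at B3LYP-D3(BJ)/def2-SVP in the gas phase stands at 57.3 kcal/mol below the complex of the two partners; C6-C8 is 1.48 Å long (bond order 1.15), S7-C2 is 1.90 Å long (1.10). At 96% of that stretch the path is not yet at its end: the energy there lies 13.2 kcal/mol above the minimum at the product end of the path. The whole step carries a -70.5 kcal/mol reaction energy in electronic energy between the minima at the two ends of the path at B3LYP-D3(BJ)/def2-SVP in the gas phase. This step's reaction energy is better taken from ωB97M-V/def2-TZVP, which on the same geometries gives -78.6 kcal/mol.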